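`c1ccc([N-:5][N+:9]#[CH:4])cc1.CN(C)[C:6]#[N:8]`

Let me start with what is drawn. In the first partner I see a chain of three atoms: C4 carries one hydrogen and is triple-bonded to N9, N9 bears the formal plus charge, and N5 bears the formal minus charge and the phenyl group. In the second partner C6 carries the dimethylamino group, and N8 is the end atom of the triple bond to C6. Here is the whole step: `c1ccc([N-:5][N+:9]#[CH:4])cc1.CN(C)[C:6]#[N:8]>>CN(C)[c:6]1[n:5](-c2ccccc2)[n:9][cH:4][n:8]1`

The step drawn here, read from left to right, is a 1,3-dipolar cycloaddition of a nitrile imine to a nitrile.

Now I read the bonds. C4-N8 forms. N5-C6 forms. The phenyl group stays on N5 and the dimethylamino group stays on C6. The product holds a ring of five atoms: C6, N5, N9, C4 and N8.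

I take the saddle point and the minima on both sides from optimisations at B3LYP-D3(BJ)/def2-SVP. At the saddle point the reacting atoms form a ring of five atoms. The energies at PBE0-D3(BJ)/def2-SVP and ωB97X-D/def2-SVP are single points on those geometries. The level is B3LYP-D3(BJ)/def2-SVP in the gas phase and the energies are given in electronic energy, unless something else is named; a barrier is counted from the separated molecules.

I have three questions. What does a change of level do to this barrier? How high is the barrier at each level? What changes when I count from the complex of the two partners?

I go level by level. Set against B3LYP-D3(BJ)/def2-SVP, PBE0-D3(BJ)/def2-SVP//B3LYP-D3(BJ)/def2-SVP moves the barrier, counted from the separated molecules, by 0.5 kcal/mol, which counts as about the same, both in electronic energy in the gas phase. I move on to the second single-point level. Set against B3LYP-D3(BJ)/def2-SVP, ωB97X-D/def2-SVP//B3LYP-D3(BJ)/def2-SVP raises the barrier, counted from the separated molecules, by 1.7 kcal/mol, both in electronic energy in the gas phase.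

Those are the shifts. Now I want the barriers themselves, in that same order. For this saddle point the calculation gives a barrier of 0.4 kcal/mol in electronic energy above the separated molecules at PBE0-D3(BJ)/def2-SVP//B3LYP-D3(BJ)/def2-SVP in the gas phase. The same saddle point has a barrier of 11.5 kcal/mol in electronic energy above the complex of the two partners at PBE0-D3(BJ)/def2-SVP//B3LYP-D3(BJ)/def2-SVP in the gas phase. I turn to the second level and write down a barrier of 2.6 kcal/mol in electronic energy above the separated molecules at ωB97X-D/def2-SVP//B3LYP-D3(BJ)/def2-SVP in the gas phase. Back at the geometry's own level I note a barrier of 0.9 kcal/mol in electronic energy above the separated molecules at B3LYP-D3(BJ)/def2-SVP in the gas phase. Beside it stands a barrier of 12.5 kcal/mol in electronic energy above the complex of the two partners at B3LYP-D3(BJ)/def2-SVP in the gas phase. Counted from the complex of the two partners the barrier in electronic energy at B3LYP-D3(BJ)/def2-SVP in the gas phase is 11.6 kcal/mol higher than counted from the separated molecules. Keep basis-set superposition in mind: with a double-zeta basis, partners that sit close use each other's basis functions, so the complex and the saddle point both come out a few kcal/mol too low relative to the separated molecules.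

Now the other end of the path. I write it down in the same order of levels. The step has a -92.8 kcal/mol reaction energy in electronic energy between the separate, relaxed molecules of the two sides at PBE0-D3(BJ)/def2-SVP//B3LYP-D3(BJ)/def2-SVP in the gas phase. The second single-point level brings a -91.9 kcal/mol reaction energy in electronic energy between the separate, relaxed molecules of the two sides at ωB97X-D/def2-SVP//B3LYP-D3(BJ)/def2-SVP in the gas phase. The geometry's own level ends with a -82.1 kcal/mol reaction energy in electronic energy between the separate, relaxed molecules of the two sides at B3LYP-D3(BJ)/def2-SVP in the gas phase. Outside that comparison, ωB97M-V/def2-TZVP, which benchmarks usually find more accurate, gives this step a reaction energy of -86.2 kcal/mol on the same geometries.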